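I start at the reactant end of the path, with no bond changed yet and the anion `C1C[C:3](C2OCCO2)([C:6](=[O:9])[N-:8][Br:7])C1` in front of me. The full step as drawn is `C1C[C:3](C2OCCO2)([C:6](=[O:9])[N-:8][Br:7])C1>>C1C[C:3](C2OCCO2)([N:8]=[C:6]=[O:9])C1.[Br-:7]`. As drawn, from left to right, this step is a Hofmann rearrangement of an N-haloamide anion to an isocyanate and a halide ion.

I read the left side atom by atom. I see a four-membered carbon ring and a five-membered ring with two oxygen atoms, linked by a single bond. C3 is the atom of the carbon ring that carries this link. C3 also carries C6. C6 is double-bonded to O9 and single-bonded to N8. N8 bears the negative charge and holds Br7.

Now the right side. C3 is bonded to N8. N8 is double-bonded to C6, and C6 is double-bonded to O9. Br7 stands alone as an anion. The five-membered ring stays on C3 on both sides. O9 stays on C6 on both sides.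

Now I list the changes. C3-N8 forms. C3-C6 breaks. N8-Br7 breaks. C6-N8 rises to a double bond. C3 trades its partner C6 for N8, and N8 gives up Br7. I will follow these three marked bonds along the path. Several things stay open for me, and I will ask each one where I reach it.

I fix my terms now. The level is B3LYP-D3(BJ)/ma-def2-SVP (with p functions on hydrogen) in a conductor-like polarizable continuum model of water, the energies are given in electronic energy and a barrier is counted from the minimum at the reactant end of the path, unless something else is named; the geometries were optimised in that medium too. Also, by bond order is meant the Wiberg bond order in the IAO basis.

The bond to watch is N8-Br7, with C3-C6 and C3-N8 beside it. Once 24% of the stretch of the path in which the bonds change lies behind, the electronic energy at B3LYP-D3(BJ)/ma-def2-SVP (with p functions on hydrogen) in a conductor-like polarizable continuum model of water has come to 11.7 kcal/mol above the minimum at the reactant end of the path; C3-N8 measures 2.25 Å (bond order 0.10), C3-C6 measures 1.64 Å (0.75), N8-Br7 measures 2.38 Å (0.62).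

Where does the transition state lie? The transition state lies at 39% of the stretch of the path in which the bonds change. How high does it stand? The calculation finds a 15.1 kcal/mol barrier at B3LYP-D3(BJ)/ma-def2-SVP (with p functions on hydrogen) in a conductor-like polarizable continuum model of water, in electronic energy, above the minimum at the reactant end of the path. Beside it stands an 18.8 kcal/mol barrier at ωB97M-V/def2-TZVP//B3LYP-D3(BJ)/ma-def2-SVP (with p functions on hydrogen) in a conductor-like polarizable continuum model of water, in electronic energy, above the minimum at the reactant end of the path.

How far have the bond changes come at that saddle point? Judged by how far the bond changes have come at the transition state, 43% on average (under 40% early, over 60% late), the transition state is central; the per cent of the stretch says where it lies on the way, which is another measure. How does N8-Br7 stand there against each bond at C3? N8-Br7 is further along than C3-N8 at the transition state, and N8-Br7 is further along than C3-C6 at the transition state.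

Do the bonds change together or one after the other? Along the path N8-Br7 changes before C3-N8. Where does each marked bond reach its midpoint? N8-Br7 reaches half of its change at 32% of the stretch of the path in which the bonds change; C3-C6 reaches half of its change at 43% of that stretch; C3-N8 reaches half of its change at 58% of that stretch. The path has a single stage.

Next I look at C3-N8, the bond that forms, and at Br7 on N8. Once 75% of the stretch of the path in which the bonds change lies behind, the electronic energy at B3LYP-D3(BJ)/ma-def2-SVP (with p functions on hydrogen) in a conductor-like polarizable continuum model of water has come to 11.1 kcal/mol below the minimum at the reactant end of the path; C3-N8 measures 1.70 Å (bond order 0.70), C3-C6 measures 2.05 Å (0.13), N8-Br7 measures 2.96 Å (0.01).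

I note that at 75% of that stretch the path is not yet at its end: the energy there lies 36.4 kcal/mol above the minimum at the product end of the path. The calculation gives a -47.5 kcal/mol reaction energy at B3LYP-D3(BJ)/ma-def2-SVP (with p functions on hydrogen) in a conductor-like polarizable continuum model of water, in electronic energy, between the minima at the two ends of the path.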